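Notes to self on a pair of ring contractions that differ in one group. As drawn, the reactant of the hydrogen member is `C[c:9]1o[nH:8][c:4](=O)[n:7]1` and that of the methyl member is `C[c:9]1o[n:8](C)[c:4](=O)[n:7]1`. Both are five-membered rings. N8 sits between the ring oxygen and the carbonyl carbon C4; C9 bears a methyl group and is bonded to the ring oxygen and to N7. The products are `C[C@@:9]1([N:7]=[C:4]=O)O[NH:8]1` and `C[C:9]1([N:7]=[C:4]=O)O[N:8]1C`. Between reactant and product N8-C9 forms and N8-C4 breaks, which gives a three-membered ring of N8, C9 and oxygen, with an isocyanate group hanging on C9. The reacting atoms N8, C9, N7 and C4 make a ring of four at the saddle point. The varied group stands on N8 itself, the one atom that belongs to both the forming and the breaking bond.

What would one expect from the structures alone? The forecaster reasoned that a methyl group on N8 would feed extra electron density into the delocalisation toward the carbonyl group, and that this would strengthen the bond that has to break. It also reasoned that a methyl group on a nitrogen being pressed into a small ring, next to a carbon with a methyl group of its own, would cost something that a hydrogen would not. Both effects should push the same way, so the forecaster concluded that the hydrogen member would have the easier climb, by a margin it judged moderate.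

Conventions before any energy: what follows is electronic energy at B3LYP-D3/TZVP in the gas phase wherever nothing else is named, with each barrier counted from the reactant as the data set optimised it on its own. The energies are the RGD1 data set's own, at B3LYP-D3/TZVP; the set assigned each saddle point to its reaction with a trained classifier and reports no path followed from any of them at a DFT level; bond orders and charges are ours, at B3LYP-D3(BJ)/def2-SVP on the data set's geometries.

Now the effect of the change on the climb: the barrier in electronic energy at B3LYP-D3/TZVP in the gas phase (above the reactant as the data set optimised it on its own) of the methyl member lies 2.1 kcal/mol below that of the hydrogen member. On which member comes out where: the blind forecast that the hydrogen member would have the lower barrier does not hold: the barrier in electronic energy at B3LYP-D3/TZVP in the gas phase (above the reactant as the data set optimised it on its own) for the methyl member, 69.6 kcal/mol, is lower than that for the hydrogen member, 71.7 kcal/mol. On the size of the gap: the blind forecast of 2.0 kcal/mol for the gap by which the hydrogen member would lie below the other, both barriers taken in electronic energy at B3LYP-D3/TZVP in the gas phase (above the reactant as the data set optimised it on its own), came out 4.1 kcal/mol too large.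

Next the two saddle points, side by side. For what the words mean: the charges are IAO charges and the bond orders are of Wiberg's kind, in the IAO basis, at B3LYP-D3(BJ)/def2-SVP on the data set's geometries. The breaking bond is the one to ask about now. Here the calculation gives that the share of its change in bond order that N8-C4 has made at the transition state of the hydrogen member, 51%, is larger than that at the transition state of the methyl member, 42%. For the forming bond, the share of its change in bond order that N8-C9 has made at the transition state of the methyl member, 53%, is larger than that at the transition state of the hydrogen member, 47%. On where each saddle point sits: the transition state is central in both members.

Then the charges on the reacting atoms. On the nitrogen that bears the varied group, the charge on N8 at the transition state of the hydrogen member, -0.30 e, is more negative than that at the transition state of the methyl member, -0.09 e. For the two carbons, the two members are about the same in the charge on C9 and the charge on C4, all at the transition state.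

What remains is the product side, where the calculation gives that the reaction energy in electronic energy at B3LYP-D3/TZVP in the gas phase (between the molecules of the two sides, each as the data set optimised it on its own) for the methyl member, 28.0 kcal/mol, is higher than that for the hydrogen member, 25.7 kcal/mol.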